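What did the forecaster have on the board? It had the drawn structures, the bonds that change, the level, the medium and the question put to it, and it had no number from the calculation. Let us draw the same thing: `N#C[C:7]1=[C:10](C#N)[C@:4]2(c3ccc(Cl)cc3)[CH:9]=[CH:6][C@H:2]1[CH2:1][CH2:5]2>>N#C[c:7]1[c:10](C#N)[c:4](-c2ccc(Cl)cc2)[cH:9][cH:6][cH:2]1.[CH2:1]=[CH2:5]`.

The step drawn here, read from left to right, is a retro-Diels-Alder loss of an alkene from a bicyclooctadiene to an arene.

We read the left side slowly. C7 and C10 share a double bond, and each of them carries a cyano group. C9 and C6 share the other double bond of the ring. C2 and C4 are the bridgeheads: C2 holds a hydrogen and C4 holds the chlorophenyl group. C1 and C5 make up the two-carbon bridge between them. Two bonds break, C4-C5 and C2-C1. The bridge leaves as `C=C`, and the remaining ring carbons end up in the arene `N#Cc1cccc(-c2ccc(Cl)cc2)c1C#N`.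

From these structures alone, what would one guess? The forecaster reasoned that the new arene and the opened cage should make the step release a great deal of energy. It expected the transition state to be reached early for that reason, with both breaking bonds only moderately stretched. The forecaster argued that any radical or charge character at C4 should be stabilized by the aryl ring and by the adjacent cyano-bearing C10. It thought that C2, with only its hydrogen, should offer less stabilization. It concluded that C4-C5 should be stretched further than C2-C1 at the transition state. The forecaster reasoned that the two cyano groups and the bridgehead aryl group should bring the barrier somewhat below that of an unsubstituted cage. It guessed a figure for the barrier and a length for each breaking bond.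

Now we let the calculation speak, and we begin with the height. Our convention goes on the board at this point: barriers are counted from the reactant at its lowest located minimum; unless something else is named they are given in electronic energy, in the gas phase, at B3LYP-D3(BJ)/def2-TZVP//B3LYP-D3(BJ)/def2-SVP.

How high is the climb? On the geometries optimised at B3LYP-D3(BJ)/def2-SVP, the saddle point's and those of the minima on both sides, the barrier in electronic energy above the reactant at its lowest located minimum in the gas phase comes to 28.2 kcal/mol at B3LYP-D3(BJ)/def2-SVP, 33.6 kcal/mol at M06-2X/6-31G(d), 32.2 kcal/mol at PBE0-D3(BJ)/def2-TZVP, 35.0 kcal/mol at ωB97M-V/def2-TZVP and 25.7 kcal/mol at B3LYP-D3(BJ)/def2-TZVP. The blind forecast of 36.0 kcal/mol for the barrier in electronic energy above the reactant at its lowest located minimum at B3LYP-D3(BJ)/def2-TZVP//B3LYP-D3(BJ)/def2-SVP in the gas phase was 10.3 kcal/mol too high.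

Next we put a continuum around the molecule. Going from the gas phase to the SMD (solvation model based on density) continuum model of toluene at B3LYP-D3(BJ)/def2-SVP, in electronic energy, moves the barrier, counted from the reactant at its lowest located minimum, by 0.1 kcal/mol, which counts as about the same. Going from the gas phase to the SMD (solvation model based on density) continuum model of acetonitrile at B3LYP-D3(BJ)/def2-SVP, in electronic energy, moves the barrier, counted from the reactant at its lowest located minimum, by 0.5 kcal/mol, which counts as about the same.

For the whole step the calculation has a reaction energy in electronic energy between the separate, relaxed molecules of the two sides at B3LYP-D3(BJ)/def2-TZVP//B3LYP-D3(BJ)/def2-SVP in the gas phase that comes to -6.8 kcal/mol. On the course of the step, the path has a single stage.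

Now the bridge bonds, one at a time. We begin from C4-C5 measuring 1.58 Å at the reactant end of the path and move to C4-C5 measuring 2.19 Å at the transition state. The forecast of 2.35 Å for C4-C5 was 0.16 Å too long.

For the other breaking bond we have C2-C1 measuring 1.57 Å at the reactant end of the path and C2-C1 measuring 2.01 Å at the transition state. The forecast of 2.15 Å for C2-C1 was 0.14 Å too long, which counts as a hit.

Lengths leave the electrons out, and we want those on the board too. Our second convention is plain: charges are IAO charges and bond orders are Wiberg bond orders in the IAO basis, at B3LYP-D3(BJ)/def2-SVP.

The two breaking bonds stand at C4-C5 with a bond order of 0.42 at the transition state and C2-C1 with a bond order of 0.51. Around the bridgehead C4 we find C4-C10 with a bond order of 1.15 and C4-C9 with a bond order of 1.18. Around the bridgehead C2 we find C7-C2 with a bond order of 1.15 and C2-C6 with a bond order of 1.18. The two ring bonds drawn double on the left show C10-C7 with a bond order of 1.48 and C6-C9 with a bond order of 1.69. The departing pair of carbons has C1-C5 with a bond order of 1.41.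

How far has each breaking bond travelled? C4-C5 has covered 55% of the way to its product bond order, and C2-C1 has covered 46% of the way to its product bond order. The two breaking bonds have made 51% of their change in bond order on average.

The blind forecast that the transition state would be early does not hold: the transition state is central. B3LYP-D3(BJ)/def2-TZVP puts this step's reaction energy too low: on the same geometries ωB97M-V/def2-TZVP gives +3.2 kcal/mol. Whether the step is uphill or downhill therefore depends on the level.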